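In `[CH:7]#[N+:9][CH2-:1].CN(C)[CH:5]=[CH2:2]>>CN(C)[C@@H:5]1[CH2:1][N:9]=[CH:7][CH2:2]1` the bonds to be made are C7-C2 and C1-C5. As drawn, from left to right, this step is a 1,3-dipolar cycloaddition of a nitrile ylide to an alkene. The nitrile ylide `[CH:7]#[N+:9][CH2-:1]` is a three-atom chain of C7, N9 and C1. C7 carries one hydrogen and a triple bond to N9, which bears a formal positive charge; C1 is a methylene end with a formal negative charge. The alkene `[CH2:2]=[CH:5]N(C)C` has its double bond between C5 and C2: C5 bears the dimethylamino group and one hydrogen, and C2 is a methylene end. The product side holds a single molecule, `CN(C)[C@H:5]1[CH2:2][CH:7]=[N:9][CH2:1]1`, with a five-membered ring of C5, C1, N9, C7 and C2. No bond is gone entirely. C2-C5 drops to a single bond, and the carbon-nitrogen triple bond of the ylide becomes a double bond. The product carries neither of the ylide's formal charges. C5 is a stereocentre in the product, drawn in one configuration. Energies, geometries and harmonic frequencies alike come from B3LYP-D3(BJ)/def2-SVP, gas phase; the two reaction energies told here are taken between the separate, relaxed molecules of the two sides, as the product side's energy less the reactant side's; in this class two molecules become one. In electronic energy the reaction energy is -63.4 kcal/mol, with zero-point energy -57.0 kcal/mol: this step's correction comes to +6.4 kcal/mol. The correction is a change in zero-point energy, the energy that every vibration keeps even at absolute zero: one molecule made from two has more vibrations than the two had together. For the 22,029 computed steps of whatever class in which two molecules become one, the largest with 28 non-hydrogen atoms, the corrections have their median at +4.5 kcal/mol; +3.4 kcal/mol to +5.6 kcal/mol holds four in five; a step of an unknown class can go by this: add 4.5 kcal/mol to its electronic reaction energy, give or take 1.1 kcal/mol. That margin comes from the classes counted, most of them cycloadditions, and holds less often outside them. Narrowed to this class (262 counted steps) the median correction is +6.1 kcal/mol and four in five fall between +5.6 kcal/mol and +6.6 kcal/mol; this step's own correction lies inside that range. The class's rule gives a further step's reaction energy with zero-point energy as its electronic reaction energy plus 6.1 kcal/mol, give or take 0.5 kcal/mol, that range's farthest reach from its median; a margin here is on the correction alone, not on the reaction energy's own accuracy. Here the rule by the count of molecules yields -58.9 kcal/mol and the calculation -57.0 kcal/mol: a gap of 1.9 kcal/mol, outside that rule's margin of 1.1 kcal/mol. The class's rule on this step: -63.4 kcal/mol plus 6.1 kcal/mol gives -57.3 kcal/mol, 0.3 kcal/mol from the computed -57.0 kcal/mol, inside the class's margin of 0.5 kcal/mol; the nearer estimate is the class's. With the geometries unchanged, a better level, ωB97M-V/def2-TZVP, gives this step an electronic reaction energy of -70.7 kcal/mol.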